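Here is my step, `CC(C)(C)O[C:7]1=[C:2](Cl)[CH2:4][N:6]=[N:9][CH2:1]1>>CC(C)(C)O[C:7]([C:2](Cl)=[CH2:4])=[CH2:1].[N:6]#[N:9]`: how far along its path does its saddle point lie, and does it go with the others of its class?

Let us begin with what sits on and next to the reacting atoms, reading straight off the drawing. C7 carries the tert-butoxy group through its oxygen. Its ring neighbour C2 carries a chlorine atom. These two carbons share the ring's one carbon-carbon double bond, so the ether oxygen and the chlorine stand on adjacent atoms. C4 is a methylene group, bonded to C2 on one side and to N6 on the other. C1 is a methylene group as well, bonded to C7 on one side and to N9 on the other. Each of these two carbons carries two hydrogens beside its two ring bonds. The chlorine therefore stands next to C4, and the tert-butoxy group stands next to C1. Neither group sits on a carbon whose bond to nitrogen breaks. N6 and N9 carry no substituent at all, and the ring's nitrogen-nitrogen double bond joins them to each other. Count around `CC(C)(C)OC1=C(Cl)CN=NC1` and you find a ring of six atoms, four carbons and two nitrogens.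

As drawn, from left to right, this step is a retro-Diels-Alder loss of dinitrogen from a 3,6-dihydropyridazine to a diene.

Now take the step bond by bond, as you would with a pencil on the drawing. C4-N6 breaks. C1-N9 breaks. Those are the two bonds that break, and the two nitrogens leave the ring as one molecule, `[N:6]#[N:9]`. N9-N6 rises to a triple bond. On the carbon side, C4-C2 rises to a double bond. C7-C1 rises to a double bond as well. C2-C7 drops to a single bond. Every one of the six ring bonds is therefore touched by this step. The four carbons stay connected as a chain, running C4, C2, C7, C1, and that chain is the diene `[CH2:4]=[C:2](Cl)[C:7](=[CH2:1])OC(C)(C)C`. It has methylene ends at C4 and C1, the chlorine still on C2 and the tert-butoxy group still on C7.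

How far a bond has come means the share that it has made of its change in Wiberg bond order between the path's two ends; energies are electronic, at B3LYP-D3(BJ)/def2-SVP, in the gas phase, counted from the minimum at the reactant end of the path. 10.7 kcal/mol up to the saddle point, -31.9 kcal/mol from end to end of the path. The saddle point in numbers: C4-N6 1.82 Å (bond order 0.59) and C1-N9 1.85 Å (bond order 0.58). At the saddle point the two breaking bonds have come 39% of their way on the mean; its class, 274 steps computed alike, has a median of 38%, with eight of ten from 35% to 41%: this step lies inside that span. These steps split at their median reaction energy, -31.5 kcal/mol: the more downhill half has its saddle points at a median of 38%, the other half at 39%: within a point of each other: in this class the two halves do not part; this step is of the more downhill half. Three classes computed alike, in the order of their median reaction energies, each with that median and with the median of how far the bonds have come at its saddle points: this step's class, 274 steps: -31.5 kcal/mol, 38%; a retro-Diels-Alder loss of an alkene from a bicyclooctadiene to an arene, 43 steps: -10.3 kcal/mol, 50%; a 1,5-shift of an acyl group between the two oxygens of an enol ester of a 1,3-dicarbonyl compound, 73 steps: +0.3 kcal/mol, 50%. On a next step of this step's class allow for 3 points to either side of the class's median: eight of ten or more of its steps lie within that. This step's reaction energy is better taken from ωB97M-V/def2-TZVP, which on the same geometries gives -36.9 kcal/mol. At ωB97M-V/def2-TZVP the median reaction energy for this step's class would be about -36 kcal/mol in place of -31.5 kcal/mol.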